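In `COC(=O)O[C@@H:5]1[CH2:6][N:7](C)[C:8]1=O` a four-membered ring is built from C5, C6, N7 and C8. C5 carries the oxygen of a methyl carbonate group, C6 is a methylene carbon, N7 bears a methyl group, and C8 is a carbonyl carbon bonded to both N7 and C5. The products are `COC(=O)O[CH:5]=[CH2:6]` and `C[N:7]=[C:8]=O`, so the ring is divided into two fragments of two ring atoms each. C5-C8 breaks and C6-N7 breaks. C5-C6 rises to a double bond, and N7-C8 rises to a double bond as well. The carbonate group stays on C5 and the methyl group stays on N7 throughout. How high is the saddle point of this ring cleavage, and which of several correct numbers is meant when its barrier is quoted? A convention comes before any figure: what follows is electronic energy at ωB97M-V/def2-TZVP on geometries from B3LYP-D3(BJ)/def2-SVP in the gas phase wherever nothing else is named, with each barrier counted from the reactant at its lowest located minimum. On that footing the calculation gives a barrier of 62.5 kcal/mol in electronic energy above the reactant at its lowest located minimum at ωB97M-V/def2-TZVP//B3LYP-D3(BJ)/def2-SVP in the gas phase. The other ways of quoting the same saddle point are taken one after another from this starting value. With the vibrational ground state included, going from electronic energy to electronic energy with zero-point energy at B3LYP-D3(BJ)/def2-SVP in the gas phase lowers the barrier, counted from the reactant at its lowest located minimum, by 3.4 kcal/mol. The resulting quantity is a barrier of 59.1 kcal/mol in electronic energy with zero-point energy above the reactant at its lowest located minimum at ωB97M-V/def2-TZVP//B3LYP-D3(BJ)/def2-SVP in the gas phase. At the next stage, going from electronic energy to enthalpy at B3LYP-D3(BJ)/def2-SVP in the gas phase lowers the barrier, counted from the reactant at its lowest located minimum, by 3.1 kcal/mol. The cleavage then has a barrier of 59.4 kcal/mol in enthalpy above the reactant at its lowest located minimum at ωB97M-V/def2-TZVP//B3LYP-D3(BJ)/def2-SVP in the gas phase. What does the entropy term contribute at the saddle point? In the purely harmonic treatment, going from electronic energy to free energy (harmonic, 1 atm) at B3LYP-D3(BJ)/def2-SVP in the gas phase lowers the barrier, counted from the reactant at its lowest located minimum, by 4.0 kcal/mol. The saddle point accordingly stands at a barrier of 58.5 kcal/mol in free energy (harmonic, 1 atm) above the reactant at its lowest located minimum at ωB97M-V/def2-TZVP//B3LYP-D3(BJ)/def2-SVP in the gas phase. The standard state remains to be chosen. For a dissolved species the standard state of a free energy is a concentration of one mole per litre, whereas for a gas it is a pressure of one atmosphere. Referred to the concentration standard, the harmonic value is a barrier of 58.5 kcal/mol in free energy (harmonic, 1 M) above the reactant at its lowest located minimum at ωB97M-V/def2-TZVP//B3LYP-D3(BJ)/def2-SVP in the gas phase. The soft vibrations can also be handled separately from the stiff ones, and then going from electronic energy to free energy (low modes after Grimme, 1 atm) at B3LYP-D3(BJ)/def2-SVP in the gas phase lowers the barrier, counted from the reactant at its lowest located minimum, by 3.7 kcal/mol. With that treatment the computed result is a barrier of 58.8 kcal/mol in free energy (low modes after Grimme, 1 atm) above the reactant at its lowest located minimum at ωB97M-V/def2-TZVP//B3LYP-D3(BJ)/def2-SVP in the gas phase.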